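On seeing `O[CH2:3][C:5]1([CH2:1][OH:7])CO1`, the forecaster pictured a cyclic fragmentation in which the two hydroxymethyl arms on one oxirane carbon would work on each other. That picture can be checked against the drawing. C5 is the oxirane carbon that carries both arms. One arm is C1 with its hydroxyl oxygen O7 and the hydrogen H7; the other is C3, which bears H3 and a hydroxyl group of its own. In the labelled reaction `O[CH2:3][C:5]1([CH2:1][OH:7])CO1>>O/[CH:3]=[C:5]1/CO1.[H][H].[O:7]=[CH2:1]` the bond H7-H3 forms, while C3-H3 breaks, O7-H7 breaks and C1-C5 breaks. What leaves is dihydrogen and formaldehyde, and what stays is the enol `O/C=C1/CO1`, still with its three-membered ring.

What would such a step cost? The forecaster reasoned that two bonds to hydrogen and a carbon-carbon single bond had to be given up. It reasoned that the return would be only the bond in dihydrogen and two new pi bonds. The forecaster judged that the oxirane oxygen stood outside the cyclic array and could lend hardly any help, and that the hydroxyl group left on C3 would support the new double bond only weakly. The barrier was therefore expected to lie well above what a common fragmentation of this cyclic type asks for.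

Where on the path would the saddle point sit? The forecaster thought the products were likely to lie above the reactant in energy. It concluded that the transition state should sit toward the product side.

What would the geometry there look like? The new bond between the two hydrogens was expected to be developed yet still stretched against free dihydrogen. The bond from O7 to H7 was expected to be substantially broken.

Now the optimised structures. The reacting atoms H3, C3, C5, C1, O7 and H7 form a ring of six atoms at the saddle point, which has a single imaginary frequency of 625i cm-1.

How close have the two hydrogens come? The saddle point has H7-H3 at 0.81 Å at the transition state, to be set beside H7-H3 at 0.76 Å at the product end of the path. On this distance, the blind forecast of 1.05 Å for H7-H3 at the transition state was 0.24 Å too long.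

How much has the hydroxyl bond stretched? The path begins with O7-H7 at 0.96 Å at the reactant end of the path, and the saddle point shows O7-H7 at 1.61 Å at the transition state. The forecast of 1.35 Å for O7-H7 was 0.26 Å too short.

The two remaining breaking bonds come next. The reactant has C3-H3 at 1.11 Å at the reactant end of the path and C1-C5 at 1.52 Å. The saddle point has C3-H3 at 2.11 Å at the transition state and C1-C5 at 1.89 Å.

How far has each bond changed? A convention is needed here: bond orders are Wiberg bond orders in the IAO basis and charges are IAO charges, at B3LYP-D3(BJ)/def2-SVP. By that count H7-H3 has made 81% of its change in bond order at the transition state, and O7-H7 has made 84% of its change in bond order. For the bond from carbon to hydrogen, C3-H3 has made 89% of its change in bond order. For the carbon-carbon bond, C1-C5 has made 46% of its change in bond order. As for the sequence, along the path C1-C5 lags behind H7-H3. On average the four forming and breaking bonds stand at 75% of their change in bond order at the transition state. As to the place of the saddle point on the path, the blind forecast that the transition state would be late holds: this is a late transition state.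

What remains is the height of the climb. For the energies, what follows is electronic energy at ωB97M-V/def2-TZVP on geometries from B3LYP-D3(BJ)/def2-SVP in the gas phase wherever nothing else is named, with each barrier counted from the minimum at the reactant end of the path. The products end at a 61.5 kcal/mol reaction energy in electronic energy between the minima at the two ends of the path at ωB97M-V/def2-TZVP//B3LYP-D3(BJ)/def2-SVP in the gas phase. The calculation finds a barrier in electronic energy above the minimum at the reactant end of the path at ωB97M-V/def2-TZVP//B3LYP-D3(BJ)/def2-SVP in the gas phase that comes to 98.0 kcal/mol. Against that value, the blind forecast of 66.0 kcal/mol for the barrier in electronic energy above the minimum at the reactant end of the path at ωB97M-V/def2-TZVP//B3LYP-D3(BJ)/def2-SVP in the gas phase was 32.0 kcal/mol too low.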